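`C=[C:1]([O:8]N)/[CH:2]=[C:6](\C)O`

The bonds to be made and broken, C6-O8 and C1-O8, carry their labels in `C=[C:1]([O:8]N)/[CH:2]=[C:6](\C)O>>C=[C:1]=[CH:2][C:6](C)(O)[O:8]N`. Sorted by what happens to the bonds, this step stands with steps that start from one molecule, from two public data sets, recomputed alike, in which likewise a carbon-oxygen bond forms, a carbon-oxygen bond breaks, a carbon-carbon single bond becomes a double bond and a carbon-carbon double bond becomes a single bond. The sorting looks at the changing bonds and at which of them share an atom, at nothing beyond in the molecule; the members hold up to 10 non-hydrogen atoms.

The reactant is an open-chain diene with no ring as drawn. C1 carries a terminal methylene carbon through a double bond, and it is also joined to C2 and to O8. O8 links C1 to an amino group through an oxygen-nitrogen bond, which makes the substituent on C1 an aminooxy group. C2 bears one hydrogen and is joined to C6 by the second double bond of the diene. C6 bears a methyl group and a hydroxyl group, which makes this end of the chain an enol. In the step, C1-O8 breaks and C6-O8 forms, and the aminooxy group passes from C1 to C6. C6-C2 drops to a single bond, and C1-C2 rises to a double bond. At the saddle point, the reacting atoms C1, C2, C6 and O8 form a ring of four atoms. The product is an allene: C1 stands between two double bonds and carries no oxygen, and C6 is a saturated carbon bearing the methyl group, the hydroxyl group, O8 and C2.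

Gas phase, electronic energies, barriers from the minimum at the reactant end of the path; the geometries come from B3LYP-D3(BJ)/def2-SVP. From B3LYP-D3(BJ)/def2-SVP to ωB97M-V/def2-TZVP this step's barrier goes from 58.1 kcal/mol to 58.9 kcal/mol: by +0.8 kcal/mol. Of its class 302 steps are computed alike: for them that move has a median of +0.7 kcal/mol, and eight of ten lie between -1.5 kcal/mol and +4.4 kcal/mol: this step lies inside that span. The class's median move, +0.7 kcal/mol, is smaller than the allowance, so it is the allowance that counts; for a next step of this class computed alike, add the class's median to its barrier at B3LYP-D3(BJ)/def2-SVP and allow 3.7 kcal/mol either way for the barrier at ωB97M-V/def2-TZVP: it held in eight of ten or more of these steps. This step's own barriers, 58.1 kcal/mol at B3LYP-D3(BJ)/def2-SVP and 58.9 kcal/mol at ωB97M-V/def2-TZVP, differ by 0.8 kcal/mol; the class's median added gives a sum of 58.8 kcal/mol, 0.1 kcal/mol away: within the allowance. The 302 steps counted include this step.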